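For the step `c1[c:4]c(c(CN(C)C)c2c3c4n(c21)c(c1ccccc1c4ncc3)=O)OC[CH:1]=[CH2:2]>>[CH2:2]1[CH:1]COc2[c:4]1cc1c(c3c4c(c5ccccc5c(=O)n41)ncc3)c2CN(C)C`, which bonds change, what does the transition state look like, and how large is the barrier?

C2-C4 has to form, joining the terminal alkene carbon C2 to the ring carbon C4, which bears the radical. No drawn bond breaks, and C2-C1 falls to a single bond. In the product as drawn, the radical centre sits on C1. The change drawn is an attack of an aryl radical on an allyl group that closes a six-membered ring.

Next, the surroundings of the reacting atoms. C4 has two ring neighbours: one carbon bears a hydrogen, and the other bears the ether oxygen. That oxygen is joined to a methylene group, which is joined to C1, and C2 is the terminal methylene carbon on C1. On the other side of the oxygen-bearing carbon stands the ring carbon with the dimethylaminomethyl group. The rest of the molecule is a fused polycycle with two ring nitrogens and a carbonyl group, and neither is attached to a reacting atom. The new ring runs through C4, the oxygen-bearing carbon, the oxygen, the methylene carbon, C1 and C2.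

How far apart are C2 and C4 in the transition state, and what length does C2-C1 have there? The computed structure shows C2-C4 measuring 2.33 Å in the transition structure and C2-C1 measuring 1.34 Å at the transition state. Beside these stand C2-C1 measuring 1.32 Å in the path's first minimum and C2-C1 measuring 1.49 Å at the product end of the path. The closed ring has C2-C4 at 1.51 Å in the path's last minimum.

Now the energies: the scale is gas-phase free energy (Grimme's treatment of low modes, at 298 K and 1 atm), from the starting minimum. Coordinates and energies are those of OrbMol v2, a neural network potential. How high is the climb to this transition state? The computation gives a barrier that comes to 7.5 kcal/mol. And where does the step come out in energy? It has a reaction energy of -36.8 kcal/mol between the path's two minima. One initial conformer lies behind the barrier. The potential approximates ωB97M-V in def2-TZVPD.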